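The bonds to make stand in `COC(=O)[C:9]#[N+:1][S-:7].CC(C)(C)[C:4]#[CH:8]>>COC(=O)[c:9]1[n:1][s:7][cH:8][c:4]1C(C)(C)C`: C9-C4 and S7-C8. The step drawn here, read from left to right, is a 1,3-dipolar cycloaddition of a nitrile sulfide to an alkyne. What do you have on the left? You have two molecules. The nitrile sulfide `COC(=O)[C:9]#[N+:1][S-:7]` is a chain of C9, N1 and S7, with a triple bond C9-N1, a formal plus charge on N1 and a formal minus charge on S7. Its C9 carries a methyl ester group. The alkyne `[CH:8]#[C:4]C(C)(C)C` is tert-butylacetylene: its triple bond is C4-C8, C4 carries the tert-butyl group, and C8 is the terminal carbon, with a hydrogen. And on the right? You have one molecule, `COC(=O)[c:9]1[n:1][s:7][cH:8][c:4]1C(C)(C)C`, an isothiazole, which is a ring of five atoms. Which bonds are new there? C9-C4 joins the nitrile sulfide's carbon to the alkyne carbon that carries the tert-butyl group, and S7-C8 joins the sulfur to the terminal alkyne carbon. Which bonds are gone? The drawing has none that breaks outright. C9-N1 and C4-C8 are triple bonds on the left and ring bonds on the right. What becomes of the formal charges on N1 and S7? The ring is neutral at every atom as drawn. For both reaction energies the reactant side's energy is taken off the product side's: a difference between the separate, relaxed molecules of the two sides; throughout this class two molecules become one; everything here is at B3LYP-D3(BJ)/def2-SVP in the gas phase, the geometries and harmonic frequencies too. This step's reaction energy is -82.6 kcal/mol in electronic energy and -78.1 kcal/mol with zero-point energy: a correction of +4.5 kcal/mol. Every vibration keeps some energy even at absolute zero, its zero-point energy; where two molecules join, part of their translation and rotation turns into new vibrations, which add to the product side's zero-point energy. Taking every class together, over 22,029 computed steps in which two molecules become one, none larger than 28 non-hydrogen atoms, the median of the corrections is +4.5 kcal/mol and four in five fall between +3.4 kcal/mol and +5.6 kcal/mol; for a similar step of a class not counted here: add 4.5 kcal/mol to its electronic reaction energy; margin 1.1 kcal/mol. That margin comes from the classes counted, most of them cycloadditions, and holds less often outside them. +4.1 kcal/mol is the median correction of 396 counted steps of this one class; four in five of them lie from +3.6 kcal/mol to +4.8 kcal/mol; this step lies inside that range. The class's rule gives a further step's reaction energy with zero-point energy as its electronic reaction energy plus 4.1 kcal/mol, give or take 0.7 kcal/mol, that range's farthest reach from its median; neither margin says how accurate a reaction energy is at this level: each measures the spread of the correction. For this step the coarser estimate, -78.1 kcal/mol, meets the computed value to the tenth. Worked with the class's median, -82.6 kcal/mol plus 4.1 kcal/mol comes to -78.5 kcal/mol, 0.4 kcal/mol from the computed -78.1 kcal/mol, inside the class's margin of 0.7 kcal/mol; the nearer estimate is the coarser one.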